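Look at the reaction as drawn, and ask yourself which groups sit on or next to the atoms that react: `O=c1o[cH:1][cH:9][c:3](-c2ccccc2)[cH:6]1.FC(F)(F)[C:7]#[CH:5]>>O=C1O[C@H:1]2[CH:9]=[C:3](c3ccccc3)[C@@H:6]1[CH:5]=[C:7]2C(F)(F)F`.

The step drawn here, read from left to right, is a Diels-Alder reaction of a 2-pyrone with an alkyne.

What is the first reactant? It is a six-membered ring holding one oxygen atom, with a carbonyl group on a ring carbon beside that oxygen and a phenyl group on the ring as well. C1 stands next to the ring oxygen and carries a hydrogen. C6 also carries a hydrogen, and it stands next to the carbonyl carbon. The phenyl group sits on C3, right beside C6.

And the second reactant? It is a terminal alkyne, a chain of three carbons: C7 bears the trifluoromethyl group and C5 bears a hydrogen.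

Which atoms meet? You can read that off the product. C6-C5 is a new bond, joining the hydrogen-bearing end of the alkyne to the ring carbon beside C3. C1-C7 is the other new bond, joining the end that bears the trifluoromethyl group to the ring carbon beside the oxygen. Two bonds form, and no bond breaks.

What happens to the bonds between? With the ring drawn in alternating double bonds, C9-C1 and C6-C3 are double, and each drops to a single bond, while C3-C9 rises to a double bond. C5-C7, a triple bond in the alkyne, is a double bond in the product.

That product is one bicyclic lactone: C1 and C6 are its bridgeheads, linked by three bridges of two atoms each.

The geometries, the harmonic frequencies and the energies all come from one level, B3LYP-D3(BJ)/def2-SVP in the gas phase; the two reaction energies told here are taken between the separate, relaxed molecules of the two sides, as the product side's energy less the reactant side's; the class is one in which two molecules become one.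

For this step the calculation gives a reaction energy of -45.3 kcal/mol in electronic energy and of -41.0 kcal/mol with zero-point energy: its correction is +4.3 kcal/mol.

Zero-point energy is what vibrations hold even at absolute zero; two molecules end as one, so free motion has turned into further vibrations, and the product side holds more zero-point energy.

Over all 22,029 computed steps in which two molecules become one, whatever their class, none larger than 28 non-hydrogen atoms, the median correction is +4.5 kcal/mol, four in five from +3.4 kcal/mol to +5.6 kcal/mol; for a similar step of a class not counted here: add 4.5 kcal/mol to its electronic reaction energy; margin 1.1 kcal/mol. That count is mostly of cycloadditions, though, and a whole class of any kind can lie outside its margin.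

Among 389 counted steps of this class the median correction is +4.1 kcal/mol; +3.7 kcal/mol to +4.6 kcal/mol holds four in five; this step's own correction lies inside that range.

To estimate the reaction energy with zero-point energy of a further step of this class, add 4.1 kcal/mol to its electronic reaction energy and allow 0.5 kcal/mol (how far that range reaches from its median); the two margins come from how far the corrections scatter; the error of the level itself is in neither.

Here the rule by the count of molecules yields -40.8 kcal/mol and the calculation -41.0 kcal/mol: a gap of 0.2 kcal/mol, inside that rule's margin of 1.1 kcal/mol.

With the class's median instead, -45.3 kcal/mol plus 4.1 kcal/mol makes -41.2 kcal/mol, 0.2 kcal/mol away from the computed -41.0 kcal/mol, inside the class's margin of 0.5 kcal/mol; the two estimates are equally close.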